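The ring of reacting atoms at the transition state has five members, and all five carry labels in this reaction: `Clc1ccc(/[CH:5]=[S+:7]/[O-:4])cc1.CC[C:8]#[CH:2]>>CC[C:8]1=[CH:2][C@@H:5](c2ccc(Cl)cc2)[S:7][O:4]1`. I read the left side the way I read any scheme on a whiteboard, one molecule at a time. In `[O-:4]/[S+:7]=[CH:5]/c1ccc(Cl)cc1` the business end is three atoms in a row, C5, S7 and O4. C5 is a carbon with one hydrogen and a para-chlorophenyl group, and it is double-bonded to S7. S7 in turn holds O4 through a single bond, and as drawn S7 has a formal plus charge and O4 a formal minus charge. The other molecule, `[CH:2]#[C:8]CC`, is a plain terminal alkyne. C2 is the end carbon and has its hydrogen, C8 is the inner carbon and bears the ethyl group, and a triple bond joins the two.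

Now the right side, `CC[C:8]1=[CH:2][C@@H:5](c2ccc(Cl)cc2)[S:7][O:4]1`. The product is a ring of five atoms, and walking round it gives C5, S7, O4, C8, C2 and back to C5. That walk tells me what has to happen. Two new bonds form in the same step: C5-C2 joins the two carbons, and O4-C8 joins the oxygen to the inner alkyne carbon. So the aryl-bearing carbon ends up on the end carbon of the alkyne, and the oxygen ends up on the carbon with the ethyl group. C5-S7 drops to a single bond, and C2-C8 drops to a double bond, the one double bond in the ring. S7 and O4 carry no formal charge in the product, and S7 has kept both its neighbours, C5 and O4. C5 now has four single bonds and is a stereocentre as drawn.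

How high is the pass that leads to this ring?

Energies are electronic, at B3LYP-D3(BJ)/def2-SVP; the barrier is counted from the complex of the two partners; each number in a solvent rests on single points at the gas-phase geometries and is set against the gas phase; 0.5 kcal/mol or less counts as about the same. For these two molecules closing the ring, the calculation finds a barrier of 16.6 kcal/mol in the gas phase. In acetonitrile the conductor-like model raises the barrier by 1.7 kcal/mol and SMD raises it by 1.0 kcal/mol. In toluene the conductor-like model raises the barrier by 1.0 kcal/mol and SMD raises it by 0.1 kcal/mol: the second counts as about the same as in the gas phase. Acetonitrile leaves the barrier 0.7 kcal/mol above where toluene leaves it, both in the conductor-like model. Charges are IAO charges. The labelled atoms are C5, S7 and O4 of the one molecule and C2 and C8 of the other, and at them C5-C2 and O4-C8 form, C5-S7 drops to a single bond and C2-C8 drops to a double bond. Signs aside, the labelled atoms bear 0.31 e less charge at the transition state than at the reactant end of the path. Take 100 steps computed alike whose labelled atoms bear over 0.10 e less charge, signs aside, at the transition state: acetonitrile in the conductor-like model lowers the barrier in 30 of them, leaves it about the same in 35 and raises it in 35; this step is among the 35 with the higher barrier; in SMD acetonitrile raises this step's barrier.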